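Question: by what path does the ketene `O=C=CF` add to the aldehyde `O=CC1CCC1` to give the lactone `O=C1O[C@H](C2CCC2)[C@H]1F`, and how high is the barrier on that path?

The labelled reaction is `O=[C:9]=[CH:2]F.C1CC([CH:1]=[O:6])C1>>O=[C:9]1[C@H:2](F)[C@@H:1](C2CCC2)[O:6]1`. On the ketene, C2 carries a fluorine and a hydrogen and is doubly bonded to C9, which is in turn doubly bonded to the ketene oxygen. On the aldehyde, C1 carries a hydrogen and a cyclobutyl group and is doubly bonded to O6. The drawn product has a four-membered lactone ring. The members of that ring are C9, C2, C1 and O6. The new bonds are C2-C1 and C9-O6, while C2-C9 drops to a single bond and C1-O6 drops to a single bond. The fluorine stays on C2, the cyclobutyl group stays on C1, and the ketene oxygen stays on C9.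

From these structures one would expect the central ketene carbon C9 to be strongly electrophilic. The fluorine on C2 should pull electron density from the ketene and should make C9 more electrophilic still, which should lower the barrier. The forecaster argued that a symmetric four-centre addition would be avoided. It reasoned that the aldehyde oxygen O6 would attack C9 first. That attack should put negative charge on the ketene fragment and positive charge on C1. The forecaster concluded that C2-C1 would close afterward, in the downhill part of the same path, with no minimum on the way. The path should thus run in two stages. The forecaster judged that the aldehyde oxygen would be a weak nucleophile without a catalyst, and it expected the barrier to reflect that. The forecaster expected the transition state to sit near the middle of the path.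

Now the path itself, from the reactant end to the product end. Unless something else is named, an energy here is an electronic energy at B3LYP-D3(BJ)/def2-SVP in the gas phase, and a barrier is counted from the complex of the two partners. The bond orders are of Wiberg's kind, in the IAO basis.

Where on the path does the transition state lie? The transition state comes at 24% of the stretch of the path in which the bonds change. For its place on the path, the blind forecast that the transition state would be central does not hold: judged by how far the bond changes have come, the transition state is early. At that place the two contacts of the coming ring are the thing to watch, and 24% into the stretch of the path in which the bonds change, the electronic energy at B3LYP-D3(BJ)/def2-SVP in the gas phase stands at 14.7 kcal/mol above the complex of the two partners; C2-C1 is 2.49 Å long (bond order 0.21), C9-O6 is 1.75 Å long (0.46).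

The height of the climb to that point is the next question. The calculation yields a barrier in electronic energy above the complex of the two partners at B3LYP-D3(BJ)/def2-SVP in the gas phase that comes to 14.7 kcal/mol. Beside it stands a barrier in electronic energy above the complex of the two partners at ωB97M-V/def2-TZVP//B3LYP-D3(BJ)/def2-SVP in the gas phase that comes to 16.7 kcal/mol. On the height, the blind forecast of 26.0 kcal/mol for the barrier in electronic energy above the complex of the two partners at B3LYP-D3(BJ)/def2-SVP in the gas phase lies 11.3 kcal/mol over the calculated value.

The next thing to look at is the same pair of contacts on the product side of the transition state. 75% into the stretch of the path in which the bonds change, the electronic energy at B3LYP-D3(BJ)/def2-SVP in the gas phase stands at 9.5 kcal/mol below the complex of the two partners; C2-C1 is 1.81 Å long (bond order 0.82), C9-O6 is 1.39 Å long (0.94).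

Do the bonds change together or one after the other? C9-O6 is half changed at 28% of the stretch of the path in which the bonds change, and C2-C1 is half changed at 42% of that stretch. Concerning the shape of the path, the blind forecast that the path would run in two stages does not hold: along the path the bonds change in one stage. The forecast that C9-O6 would change before C2-C1 along the path has the numbers leaning in its favour: they put C9-O6 ahead, though not by enough on every measure for a firm call.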